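Which bonds have to be made and broken in this step: `COC(OC)[C:4](=[O:7])[N-:5][N+:8]#[C:6]c1ccccc1>>COC(OC)[c:4]1[o:7][c:6](-c2ccccc2)[n:8][n:5]1`?

The bond that has to be made is C6-O7, between the carbonyl oxygen O7 and the carbon C6 at the other end of the chain. As drawn, from left to right, this step is a ring closure of an N-acyl nitrile imine to a 1,3,4-oxadiazole.

Take the reactant from left to right. C4 is a carbonyl carbon: it holds O7 by a double bond and carries a dimethoxymethyl group, a carbon with two methoxy groups on it. Its third partner is N5, which bears the formal negative charge. N5 is bonded to N8, which bears the formal positive charge, and N8 is tied by a triple bond to C6. C6 carries a phenyl group.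

Nothing has to break outright in this step, and the drawn bond orders change as well. C4-O7 drops to a single bond. N5-C4 rises to a double bond. C6-N8, a triple bond in the reactant, is a double bond in the product. Both formal charges are gone in the product, which is neutral. The product's ring has five atoms, C4, O7, C6, N8 and N5, with O7 bonded to both carbons and the two nitrogens bonded to each other.

Barriers are told in electronic energy, at B3LYP-D3(BJ)/def2-SVP; a solvent model enters by single points alone, on the geometries optimised in the gas phase; the zero of every barrier is the reactant at its lowest located minimum. This step's barrier is 5.7 kcal/mol in the gas phase and 7.3 kcal/mol in a conductor-like polarizable continuum model of acetonitrile; that makes a shift of +1.6 kcal/mol. With 134 steps of this class counted, the same change of medium shifts the barrier by +1.5 kcal/mol in the median, and by +0.6 kcal/mol to +1.9 kcal/mol in eight of ten; this step, itself counted, lies within that span. Turning to a further step of this class, to get the barrier in the conductor-like model of acetonitrile, add 1.5 kcal/mol to the one in the gas phase, plus or minus 0.9 kcal/mol (so far does the span reach from its median); the margin tells how well the one medium's barrier can stand in for the other's, nothing on the continuum model's accuracy; at 0.9 kcal/mol the margin is over half of the median's 1.5 kcal/mol: the rule says which way the barrier shifts rather than how far. Carried out on this step, the rule gives 5.7 kcal/mol plus 1.5 kcal/mol, that is 7.2 kcal/mol; computed in the conductor-like model of acetonitrile, the barrier is 7.3 kcal/mol; the two lie 0.1 kcal/mol apart, inside the margin; had nothing been added, 1.6 kcal/mol would lie between the two.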